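`CC[C:6]#[N+:8][N-:3]C.C[Si](C)(C)[C:4]#[CH:7]>>CC[c:6]1[n:8][n:3](C)[c:4]([Si](C)(C)C)[cH:7]1`

`CC[C:6]#[N+:8][N-:3]C.CC(C)(C)[C:4]#[CH:7]>>CC[c:6]1[n:8][n:3](C)[c:4](C(C)(C)C)[cH:7]1`

Taken from left to right as drawn, each of the two reactions is a 1,3-dipolar cycloaddition of a nitrile imine to an alkyne.

One swap separates the two drawings: the trimethylsilyl member has a trimethylsilyl group on C4 and the tert-butyl member has a tert-butyl group there. Left-hand side, both members: two separate molecules. One is the nitrile imine, an open chain with C6 bonded to N8 and N8 bonded to N3; C6 carries an ethyl group and N3 a methyl group, with a formal plus on N8 and a formal minus on N3. The other is the alkyne, with C7 as its hydrogen-bearing end and C4 as the end that carries the swapped group. Right-hand side, both members: one molecule, a ring of five atoms running C6, N8, N3, C4, C7. Two bonds are new there: C6-C7 forms and N3-C4 forms. Nothing is broken in the drawing. C6-N8 and C7-C4, triple on the left, are ring bonds on the right. Note for later: the swapped group sits directly on an atom whose bonds change, on both sides. On the left that atom is the alkyne carbon C4; on the right it is the ring carbon C4, now bonded to N3.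

Neither the level nor the medium changes: each number is a reaction energy at B3LYP-D3(BJ)/def2-SVP in the gas phase; the same structures, optimised at B3LYP-D3(BJ)/def2-SVP, are used for both kinds of energy, and the harmonic frequencies come from that level; lower means more negative or less positive, and a lower member is named only where the two differ by more than 1.0 kcal/mol; for both members the reaction energy is taken between the separate, relaxed molecules of the two sides, right-hand side less left-hand side; zero-point correction means adding, for each molecule, the energy that its harmonic vibrations keep at absolute zero.

Taken in electronic energy, the reaction energy is -106.4 kcal/mol in the trimethylsilyl member's case and -108.8 kcal/mol in the tert-butyl member's: a difference of 2.4 kcal/mol, and the tert-butyl member lies lower.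

In the zero-point-corrected energy, -100.7 kcal/mol is computed as the reaction energy of the trimethylsilyl member, -102.7 kcal/mol as that of the tert-butyl member; the tert-butyl member's reaction energy is the lower of the two, by 2.0 kcal/mol.

The difference, the tert-butyl member's reaction energy less the trimethylsilyl member's, is what a formal exchange would cost or give: the tert-butyl member's reaction forwards together with the trimethylsilyl member's backwards.

As the kind of energy changes, the trimethylsilyl member's reaction energy shifts by +5.7 kcal/mol, the tert-butyl member's by +6.1 kcal/mol; the difference between the two changes by 0.4 kcal/mol, from -2.4 kcal/mol to -2.0 kcal/mol.

For this class the count runs over 190 pairs, which draw on 199 reactions: by size, reaction energies shift by 5.9 kcal/mol in the median and differences change by 0.1 kcal/mol; eight in ten differences change by no more than 0.4 kcal/mol; of 136 pairs with a lower member in electronic energy, that member is still the lower in the zero-point-corrected energy in 135, the other one in none, and the call is too close in 1; this pair is one of the pairs counted for the class.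

Given a further pair from this class, the difference in electronic energy is kept as the estimate in the zero-point-corrected energy, with 0.4 kcal/mol either way covering eight cases out of ten; in 135 of the 136 ranked pairs the lower member stays the same; one reaction energy alone shifts by 5.9 kcal/mol in the median, at least double the 0.1 kcal/mol of a difference; the 0.4 kcal/mol reflects how the differences scatter, not how accurate the harmonic treatment is.

This pair: a change of 0.4 kcal/mol in the difference, within the 0.4 kcal/mol that covers eight pairs in ten; the tert-butyl member stays the lower member, in electronic energy and in the zero-point-corrected energy.

How often such an estimate holds was counted on some computed cases of the class; for further cases it may hold less often.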